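The first thought on seeing `N#CC/[CH:2]=[CH:1]\[CH2:3][O:4][C:9]#[N:6]>>N#CC[C@@H:2]([CH:1]=[CH2:3])[N:6]=[C:9]=[O:4]` goes to the atoms that must move. On the left, O4 is bonded to C3 and to C9, C9 is triply bonded to N6, and a double bond joins C2 and C1, with a cyanomethyl group on C2. On the right, N6 is bonded to C2, the double bond joins C1 and C3, and N6, C9 and O4 stand in a cumulated chain. The drawing asks for one new bond, N6-C2, and for the loss of one old bond, O4-C3. The atoms N6, C9, O4, C3, C1 and C2 form an unbroken chain of six in the reactant. Within the allyl fragment, C1-C2 drops to a single bond and C3-C1 rises to a double bond. Within the cyanate fragment, C9-O4 rises to a double bond, and N6-C9 gives up its triple bond for a double one. C2 becomes a stereocentre in the product as drawn.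

As drawn, from left to right, this step is a [3,3]-sigmatropic rearrangement of an allylic cyanate or thiocyanate to an isocyanate or isothiocyanate.

The forecaster reasoned that the isocyanate would be the more stable of the two structures. It reasoned that the change would be strongly exothermic, and it concluded that such a driving force should give an early transition state. The forecaster pictured that state as loose. The forecaster expected the forming bond to be long at that point. The breaking bond should be only moderately stretched there, in the forecaster's view. The forecaster judged the shift to be facile, because the cumulated product would be favourable and the cyanate oxygen should leave readily. The forecaster concluded with one figure for the barrier and one distance for each of the two bonds.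

Now the calculation. It locates a saddle point between the two structures, and at this transition state the reacting atoms form a ring of six atoms. The motion across it is carried by a single imaginary frequency of 310i cm-1.

Take the new bond. The path closes with an N6-C2 distance of 1.45 Å at the product end of the path, and it passes through an N6-C2 distance of 2.43 Å at the transition state. The forecast of 2.30 Å for N6-C2 proved 0.13 Å too short, which counts as a hit. The old bond opens the path with an O4-C3 distance of 1.48 Å at the reactant end of the path, and the optimised saddle point has an O4-C3 distance of 2.01 Å at the transition state. The forecast of 1.92 Å for O4-C3 proved 0.09 Å too short, which counts as a hit.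

Distances are one measure of the change, and bond orders are another. For these, bond orders are Wiberg bond orders in the IAO basis and charges are IAO charges, at B3LYP-D3(BJ)/def2-SVP. How far has each bond come? The two bonds that the drawing makes and breaks carry a bond order of 0.17 for N6-C2 at the transition state and a bond order of 0.36 for O4-C3. The cyanate fragment has a bond order of 1.51 for C9-O4 and a bond order of 2.39 for N6-C9. The allyl fragment has a bond order of 1.39 for C3-C1 and a bond order of 1.56 for C1-C2. Put as progress, N6-C2 stands at 18% of its change in bond order, while O4-C3 stands at 58% of its change in bond order. On average the two forming and breaking bonds stand at 38% of their change in bond order. On the position of the saddle point along the path, the blind forecast that the transition state would be early holds: the transition state is early.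

The two bonds can also be compared directly. At the transition state, O4-C3 is further along than N6-C2, and along the path O4-C3 changes before N6-C2. The vibration across the saddle point divides its stretching as well: N6-C2 makes up 42% of the stretching of the two forming and breaking bonds in the imaginary mode, and O4-C3 makes up 58% of the stretching of the two forming and breaking bonds in the imaginary mode. The path runs in one stage.

The atoms at the reacting ends can be traced by their charges. Nitrogen starts with -0.32 e on N6 at the reactant end of the path and arrives at -0.41 e on N6 at the transition state. The oxygen pairs -0.29 e on O4 at the reactant end of the path with -0.37 e on O4 at the transition state. For the allyl end that parts from oxygen, the path gives -0.04 e on C3 at the reactant end of the path and -0.10 e on C3 at the transition state. The allyl end that meets nitrogen has -0.09 e on C2 at the reactant end of the path and 0.01 e on C2 at the transition state.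

The energies remain. Here the level is ωB97M-V/def2-TZVP//B3LYP-D3(BJ)/def2-SVP in the gas phase, the energies are given in electronic energy and a barrier is counted from the reactant at its lowest located minimum, unless something else is named. The step as a whole comes to a -28.3 kcal/mol reaction energy at ωB97M-V/def2-TZVP//B3LYP-D3(BJ)/def2-SVP in the gas phase, in electronic energy, between the reactant and the product, each at its lowest located minimum.

Four shifts of the barrier come next. First, at B3LYP-D3(BJ)/def2-SVP, in electronic energy, a conductor-like polarizable continuum model of toluene in place of the gas phase lowers the barrier, counted from the reactant at its lowest located minimum, by 1.1 kcal/mol. Next, at B3LYP-D3(BJ)/def2-SVP, in electronic energy, the SMD (solvation model based on density) continuum model of toluene in place of the gas phase lowers the barrier, counted from the reactant at its lowest located minimum, by 1.3 kcal/mol. Then, at B3LYP-D3(BJ)/def2-SVP, in electronic energy, a conductor-like polarizable continuum model of acetonitrile in place of the gas phase lowers the barrier, counted from the reactant at its lowest located minimum, by 2.1 kcal/mol. Finally, at B3LYP-D3(BJ)/def2-SVP, in electronic energy, the SMD (solvation model based on density) continuum model of acetonitrile in place of the gas phase lowers the barrier, counted from the reactant at its lowest located minimum, by 2.5 kcal/mol.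

The height of the climb is the last question. On the geometries optimised at B3LYP-D3(BJ)/def2-SVP, the saddle point's and those of the minima on both sides, the barrier in electronic energy above the reactant at its lowest located minimum in the gas phase comes to 15.6 kcal/mol at B3LYP-D3(BJ)/def2-SVP, 13.0 kcal/mol at B3LYP-D3(BJ)/def2-TZVP, 19.0 kcal/mol at ωB97X-D/6-311+G(d,p), 19.4 kcal/mol at ωB97X-D/def2-TZVP and 19.3 kcal/mol at ωB97M-V/def2-TZVP. The blind forecast of 22.0 kcal/mol for the barrier in electronic energy above the reactant at its lowest located minimum at ωB97M-V/def2-TZVP//B3LYP-D3(BJ)/def2-SVP in the gas phase proved 2.7 kcal/mol too high.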